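`C[CH2:1][O:7][NH:3]C#N`

C1-N3 has to form. C1-O7 has to break. That is the whole list, so I write the step out: `C[CH2:1][O:7][NH:3]C#N>>C[CH2:1][N@H+:3](C#N)[O-:7]`.

I start from `C[CH2:1][O:7][NH:3]C#N`. The ethyl group hangs on O7 through its methylene carbon C1. O7 is bonded to N3. N3 carries one hydrogen and the cyano group. In `C[CH2:1][N@H+:3](C#N)[O-:7]` the ethyl group is attached to N3. O7 stays on N3 and now has that one neighbour only. As drawn, N3 holds a positive formal charge and O7 a negative one. So the ethyl group moves from one atom to its direct neighbour, and the bond between O7 and N3 is kept on both sides.

I note how the structures were found. The saddle point and the two minima next to it were optimised at B3LYP-D3(BJ)/def2-SVP. Every other level is a single point on those same geometries.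

Now I need energies, and I fix the convention once: energies are given in electronic energy at B3LYP-D3(BJ)/def2-SVP in the gas phase, unless something else is named, and a barrier is counted from the minimum at the reactant end of the path.

What is open? How many kcal/mol does the barrier differ by once the dispersion term is left out? What does a change of both functional and basis set do to it? How high is the barrier at each level?

I take the dispersion term to begin with. In the calculation, at B3LYP-D3(BJ)/def2-SVP, in electronic energy, the D3(BJ) dispersion term moves the barrier, counted from the minimum at the reactant end of the path, by 0.7 kcal/mol, which counts as about the same.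

Next I turn to the other level. Here, set against B3LYP-D3(BJ)/def2-SVP, ωB97M-V/def2-TZVP//B3LYP-D3(BJ)/def2-SVP lowers the barrier, counted from the minimum at the reactant end of the path, by 1.9 kcal/mol, both in electronic energy in the gas phase.

With the shifts told, I commit to the barriers themselves. For the move of the ethyl group from O7 to N3, on the geometries optimised at B3LYP-D3(BJ)/def2-SVP, the saddle point's and those of the minima on both sides, the barrier in electronic energy above the minimum at the reactant end of the path in the gas phase comes to 80.2 kcal/mol at B3LYP-D3(BJ)/def2-SVP, 81.0 kcal/mol at B3LYP/def2-SVP and 78.3 kcal/mol at ωB97M-V/def2-TZVP.

The reaction energies get their own look, one after another. The calculation finds a 34.1 kcal/mol reaction energy in electronic energy between the minima at the two ends of the path at B3LYP-D3(BJ)/def2-SVP in the gas phase. Next comes a 35.3 kcal/mol reaction energy in electronic energy between the minima at the two ends of the path at B3LYP/def2-SVP//B3LYP-D3(BJ)/def2-SVP in the gas phase. Then I write down a 30.1 kcal/mol reaction energy in electronic energy between the minima at the two ends of the path at ωB97M-V/def2-TZVP//B3LYP-D3(BJ)/def2-SVP in the gas phase.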